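Bonds to make and break, read from `[N-:2]=[N+:1]=[O:3].COC[C:6](C(=O)OC)=[CH2:7]>>COC[C@@:6]1(C(=O)OC)[O:3][N:1]=[N:2][CH2:7]1`: O3-C6 and N2-C7 are the two new bonds, O3-N1 drops to a single bond, C6-C7 drops to a single bond, and no bond is cut outright.

The step drawn here, read from left to right, is a 1,3-dipolar cycloaddition of nitrous oxide to an alkene.

The left side holds two molecules. Nitrous oxide, `[N-:2]=[N+:1]=[O:3]`, is an open chain of three atoms, with N1 in the middle, N2 at one end and O3 at the other. N1 carries the formal plus charge, N2 the formal minus charge, and both N2-N1 and O3-N1 are drawn double. The alkene, `COC[C:6](C(=O)OC)=[CH2:7]`, is a methyl ester with its double bond between C6 and C7. C6 bears the ester group and a methoxymethyl group, while C7 is an unsubstituted methylene end.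

The right side holds one molecule, `COC[C@@:6]1(C(=O)OC)[O:3][N:1]=[N:2][CH2:7]1`, a five-membered ring that runs O3, N1, N2, C7, C6 and back to O3. The oxygen end of the chain sits on the substituted alkene carbon, and the terminal nitrogen sits on the methylene end. Both formal charges are gone, and every ring atom is drawn neutral. The one double bond drawn in the ring is N2-N1. C6 is now a stereocentre, with a single configuration drawn.

The class is one in which two molecules become one; both reaction energies are taken between the separate, relaxed molecules of the two sides, the reactant side's energy being taken off the product side's; everything here is at B3LYP-D3(BJ)/def2-SVP in the gas phase, the geometries and harmonic frequencies too; 298.15 K, every species an ideal gas at 1 atm.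

This step has an electronic reaction energy of -6.1 kcal/mol; in free energy it stands at 8.1 kcal/mol: a correction of +14.2 kcal/mol.

+12.5 kcal/mol is the entropy term by itself: two freely moving molecules have become one, which trades translation and rotation for vibration; beside the entropy term stands +1.7 kcal/mol of zero-point energy and thermal enthalpy.

Across all classes, over 22,021 computed steps in which two molecules become one (none larger than 28 non-hydrogen atoms), the correction has a median of +18.1 kcal/mol, and four in five lie between +16.1 kcal/mol and +19.7 kcal/mol; a step of an unknown class can go by this: add 18.1 kcal/mol to its electronic reaction energy, give or take 2.0 kcal/mol. The margin is too narrow for some kinds of joining, though, whose correction is only about 15 kcal/mol.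

For the 152 steps counted in this class alone the correction has a median of +14.3 kcal/mol and spans +13.6 kcal/mol to +15.3 kcal/mol in four cases of five; this step's own correction lies inside that range.

The reaction energy in free energy of a further step of this class is estimated by its electronic reaction energy plus 14.3 kcal/mol, the margin being 1.0 kcal/mol (how far that range reaches from its median); what the margin covers is the correction's spread, not the error of a reaction energy.

Worked on this step, the rule by the count of molecules gives 12.0 kcal/mol; computed: 8.1 kcal/mol; 3.9 kcal/mol apart, outside the count's margin of 2.0 kcal/mol.

Worked with the class's median, -6.1 kcal/mol plus 14.3 kcal/mol comes to 8.2 kcal/mol, 0.1 kcal/mol from the computed 8.1 kcal/mol, inside the class's margin of 1.0 kcal/mol; here the class's rule comes nearer.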